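How high is the barrier of the step `[H]/[N:4]=[CH:5]/[CH:6]=[C:1](\C)O.[CH4:9]>>C[C:1](O)(/[CH:6]=[CH:5]\[NH2:4])[CH3:9]`, and by how much does the number differ from level to level?

Six atoms make up the ring of the reacting atoms at the saddle point: C1, C6, C5, N4, H9 and C9. The structures on the two sides of the arrow show what has to happen along this ring. In the reactant, C1 carries a methyl group and a hydroxyl group and is doubly bonded to C6, while N4 is doubly bonded to C5 and holds one hydrogen. In the product, C1 has four neighbours: the old methyl group, the hydroxyl group, C6 and the carbon C9 of methane. N4 now holds two hydrogens. Two new bonds are therefore needed, C1-C9 and N4-H9, and C9-H9 breaks. Within the chain, C1-C6 drops to a single bond, C6-C5 rises to a double bond, and N4-C5 drops to a single bond.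

The saddle point and the minima on both sides were optimised at B3LYP-D3(BJ)/def2-SVP, and every other level here is a single point on those structures. Three questions are open. How high is the barrier at the level of the geometry? What does the dispersion term contribute there? What do the other levels give on these same structures?

Throughout, barriers are counted from the separated molecules; unless something else is named they are given in electronic energy, in the gas phase, at B3LYP-D3(BJ)/def2-SVP. For the step as drawn, the calculation gives a barrier in electronic energy above the separated molecules at B3LYP-D3(BJ)/def2-SVP in the gas phase that comes to 44.9 kcal/mol. Next comes the level that leaves the dispersion term out, with a barrier in electronic energy above the separated molecules at B3LYP/def2-SVP//B3LYP-D3(BJ)/def2-SVP in the gas phase that comes to 50.7 kcal/mol. At B3LYP-D3(BJ)/def2-SVP, in electronic energy, the D3(BJ) dispersion term lowers the barrier, counted from the separated molecules, by 5.8 kcal/mol.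

Two further levels carry another functional and another basis set. The first of them arrives at a barrier in electronic energy above the separated molecules at M06-2X/def2-TZVP//B3LYP-D3(BJ)/def2-SVP in the gas phase that comes to 50.7 kcal/mol. Set against B3LYP-D3(BJ)/def2-SVP, M06-2X/def2-TZVP//B3LYP-D3(BJ)/def2-SVP raises the barrier, counted from the separated molecules, by 5.8 kcal/mol, both in electronic energy in the gas phase. The remaining single point yields a barrier in electronic energy above the separated molecules at ωB97M-V/def2-TZVP//B3LYP-D3(BJ)/def2-SVP in the gas phase that comes to 51.3 kcal/mol. Set against B3LYP-D3(BJ)/def2-SVP, ωB97M-V/def2-TZVP//B3LYP-D3(BJ)/def2-SVP raises the barrier, counted from the separated molecules, by 6.5 kcal/mol, both in electronic energy in the gas phase.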